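For the step `COC(=O)c1ccc([C@H:6]([CH:9]=[CH2:7])[O:3][C:4]#[N:8])cc1>>COC(=O)c1ccc(/[CH:6]=[CH:9]/[CH2:7][N:8]=[C:4]=[O:3])cc1`, which bonds change, how large is the barrier, and where does it stand within its class?

The bond to be made is N8-C7, and the bond to be broken is O3-C6. The step drawn here, read from left to right, is a [3,3]-sigmatropic rearrangement of an allylic cyanate or thiocyanate to an isocyanate or isothiocyanate.

The reactant is one molecule built on a benzene ring that carries two groups para to each other. One of them is a methyl ester group. The other is attached through C6, a stereocentre that bears one hydrogen, the benzene ring, a vinyl group and the oxygen O3. In the vinyl group, C9 bears one hydrogen and is joined to C6, while C7 is the methylene end, joined to C9 by a double bond. O3 is joined to C4, and C4 is joined to N8 by a triple bond, so the cyano group is linked to C6 through oxygen. The atoms C7, C9, C6, O3, C4 and N8 make a chain of six atoms, with C7 and N8 at its two ends. At the saddle point these reacting atoms form a ring of six atoms.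

N8-C7 joins those two ends, and O3-C6 breaks in the middle of the chain. Four other bonds change order in the same step. C4-O3 rises to a double bond, N8-C4 drops from a triple to a double bond, C6-C9 rises to a double bond, and C9-C7 drops to a single bond. The product therefore has an isocyanate group on the methylene carbon C7, with O3 as its terminal atom. C6 now bears the benzene ring, one hydrogen and the new double bond, which is drawn trans, with the benzene ring and C7 on opposite sides. The stereocentre at C6 is gone. The methyl ester group and the benzene ring pass through the step unchanged.

Electronic energies in the gas phase, barriers from the reactant at its lowest located minimum; both levels on geometries from B3LYP-D3(BJ)/def2-SVP. This step's barrier reads 9.7 kcal/mol at B3LYP-D3(BJ)/def2-SVP and 7.3 kcal/mol at B3LYP-D3(BJ)/def2-TZVP, a move by -2.4 kcal/mol. The class's own record, 165 steps computed alike: a median move of -2.1 kcal/mol, eight of ten from -2.6 kcal/mol to -0.8 kcal/mol: this step lies inside that span. Add the class's median to a barrier at B3LYP-D3(BJ)/def2-SVP: in eight of ten or more of these steps the sum lay within 1.3 kcal/mol of the barrier at B3LYP-D3(BJ)/def2-TZVP; on a next step of the class allow for as much. This step's own sum, 7.6 kcal/mol, misses its barrier at B3LYP-D3(BJ)/def2-TZVP by 0.3 kcal/mol: within the allowance; without the median added the miss is 2.4 kcal/mol; this step is itself among the 165 steps counted.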